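How high is the barrier of this step, and which number do I quote when someone asks for it?

Start with the drawing: `CC[C:4](C(=O)OC)=[N+:7]=[N-:3].C[C:9]#[CH:1]>>CC[C@:4]1(C(=O)OC)[N:7]=[N:3][C:9](C)=[CH:1]1`. C4 carries an ethyl group and an ester group, and it is bonded to N7, which is bonded to the terminal nitrogen N3. On the alkyne, C9 bears a methyl group and C1 bears a hydrogen. The step drawn here, read from left to right, is a 1,3-dipolar cycloaddition of a diazo compound to an alkyne. Two bonds form, C4-C1 and N3-C9, and the product is a ring of five atoms. That ring has a double bond at C1-C9 and a double bond at N7-N3.

Before any calculation, the forecaster expected several features to push the barrier up. The ester on C4 should withdraw electron density from the dipole and dull its nucleophilic end. The ethyl group on C4 should hinder bond formation at that carbon. The alkyne was thought to be an unactivated partner with a wide frontier orbital gap. The forecaster expected the product to lie beneath the reactants. The forecaster reasoned that two new sigma bonds would replace one pi bond of the alkyne and the cumulated pi system of the diazo unit. The forecaster judged that losing the diazo unit and loading the quaternary carbon would temper that gain.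

Now to your question. One convention comes first: the level is ωB97M-V/def2-TZVP//B3LYP-D3(BJ)/def2-SVP in the gas phase, the energies are given in electronic energy and a barrier is counted from the separated molecules, unless something else is named. For this saddle point the calculation gives a barrier of 18.1 kcal/mol in electronic energy above the separated molecules at ωB97M-V/def2-TZVP//B3LYP-D3(BJ)/def2-SVP in the gas phase. As to the height of the climb, the blind forecast of 20.0 kcal/mol for the barrier in electronic energy above the separated molecules at ωB97M-V/def2-TZVP//B3LYP-D3(BJ)/def2-SVP in the gas phase was 1.9 kcal/mol too high, which counts as a hit.

One saddle point can carry several correct barriers, so take them in turn. Level after level on the same structures (the saddle point and the minima on both sides, from B3LYP-D3(BJ)/def2-SVP), the barrier in electronic energy above the separated molecules in the gas phase reads 14.5 kcal/mol at B3LYP-D3(BJ)/def2-SVP, 19.9 kcal/mol at B3LYP/6-31G(d), 16.0 kcal/mol at PBE0-D3(BJ)/def2-TZVP, 18.9 kcal/mol at ωB97X-D/6-311+G(d,p) and 18.1 kcal/mol at ωB97M-V/def2-TZVP. Set against the level that supplied the geometries, from B3LYP-D3(BJ)/def2-SVP to B3LYP/6-31G(d)//B3LYP-D3(BJ)/def2-SVP the barrier, counted from the separated molecules, rises by 5.4 kcal/mol; both barriers are in electronic energy in the gas phase. In the same comparison, from B3LYP-D3(BJ)/def2-SVP to ωB97X-D/6-311+G(d,p)//B3LYP-D3(BJ)/def2-SVP the barrier, counted from the separated molecules, rises by 4.4 kcal/mol; both barriers are in electronic energy in the gas phase. The third comparison is this one: from B3LYP-D3(BJ)/def2-SVP to PBE0-D3(BJ)/def2-TZVP//B3LYP-D3(BJ)/def2-SVP the barrier, counted from the separated molecules, rises by 1.5 kcal/mol; both barriers are in electronic energy in the gas phase.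

The continuum models come last. Going from the gas phase to a conductor-like polarizable continuum model of acetonitrile at B3LYP-D3(BJ)/def2-SVP, in electronic energy, raises the barrier, counted from the separated molecules, by 2.1 kcal/mol. With the second model of that solvent, going from the gas phase to the SMD (solvation model based on density) continuum model of acetonitrile at B3LYP-D3(BJ)/def2-SVP, in electronic energy, raises the barrier, counted from the separated molecules, by 1.2 kcal/mol. Going from the gas phase to a conductor-like polarizable continuum model of toluene at B3LYP-D3(BJ)/def2-SVP, in electronic energy, raises the barrier, counted from the separated molecules, by 1.1 kcal/mol. The last of the four reads differently: going from the gas phase to the SMD (solvation model based on density) continuum model of toluene at B3LYP-D3(BJ)/def2-SVP, in electronic energy, moves the barrier, counted from the separated molecules, by 0.5 kcal/mol: the two values count as about the same.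

Where does the step lead? The path ends at a reaction energy of -44.2 kcal/mol in electronic energy between the minima at the two ends of the path at ωB97M-V/def2-TZVP//B3LYP-D3(BJ)/def2-SVP in the gas phase. The geometry's own level gives a reaction energy of -38.9 kcal/mol in electronic energy between the minima at the two ends of the path at B3LYP-D3(BJ)/def2-SVP in the gas phase. The separated molecules show a reaction energy of -48.6 kcal/mol in electronic energy between the separate, relaxed molecules of the two sides at ωB97M-V/def2-TZVP//B3LYP-D3(BJ)/def2-SVP in the gas phase. The blind forecast of -38.0 kcal/mol for the reaction energy in electronic energy between the separate, relaxed molecules of the two sides at ωB97M-V/def2-TZVP//B3LYP-D3(BJ)/def2-SVP in the gas phase was 10.6 kcal/mol too high.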